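Start with what sits on the reacting atoms. The dipole `[CH:8]#[N+:5][NH-:1]` is as bare as it can be: its end carbon C8 carries one hydrogen, its end nitrogen N1 carries one hydrogen and the formal negative charge, and the middle nitrogen N5 carries the positive one. In the alkyne `c1cncc([C:9]#[CH:7])c1`, C7 is the open end with a hydrogen, while C9 is attached to a pyridine ring. The bond C8-C7 forms and the bond N1-C9 forms, and the result is the pyrazole `c1cncc(-[c:9]2[nH:1][n:5][cH:8][cH:7]2)c1`, with the pyridine ring on the carbon next to the ring nitrogen that keeps its hydrogen.

From these drawings the forecaster reasoned that a small dipole of a reactive class should meet a moderate barrier. It also expected the pyridine ring to help the alkyne take up electrons from the dipole. For the energy of the whole step the forecaster argued that two pi bonds would be exchanged for two sigma bonds. It expected the new ring's own stabilisation to add to the energy set free.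

How high is the climb, then? First the convention: barriers are counted from the separated molecules; unless something else is named they are given in electronic energy, in the gas phase, at ωB97M-V/def2-TZVP//B3LYP-D3(BJ)/def2-SVP. For this saddle point the calculation finds a barrier of 8.3 kcal/mol in electronic energy above the separated molecules at ωB97M-V/def2-TZVP//B3LYP-D3(BJ)/def2-SVP in the gas phase. On that figure, the blind forecast of 8.0 kcal/mol for the barrier in electronic energy above the separated molecules at ωB97M-V/def2-TZVP//B3LYP-D3(BJ)/def2-SVP in the gas phase lies 0.3 kcal/mol under the calculated value and counts as a hit. The product side lies at a reaction energy in electronic energy between the separate, relaxed molecules of the two sides at ωB97M-V/def2-TZVP//B3LYP-D3(BJ)/def2-SVP in the gas phase that comes to -111.2 kcal/mol. The blind forecast of -82.0 kcal/mol for the reaction energy in electronic energy between the separate, relaxed molecules of the two sides at ωB97M-V/def2-TZVP//B3LYP-D3(BJ)/def2-SVP in the gas phase lies 29.2 kcal/mol over the calculated value.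

That one saddle point can be quoted in other kinds of energy as well. Zero-point energy is the vibrational energy that a molecule keeps even at absolute zero. With this term included, going from electronic energy to electronic energy with zero-point energy at B3LYP-D3(BJ)/def2-SVP in the gas phase moves the barrier, counted from the separated molecules, by 0.9 kcal/mol, which counts as about the same. Going from electronic energy to enthalpy at B3LYP-D3(BJ)/def2-SVP in the gas phase moves the barrier, counted from the separated molecules, by 0.5 kcal/mol, which counts as about the same. Free energy is another matter: going from electronic energy to free energy (harmonic, 1 atm) at B3LYP-D3(BJ)/def2-SVP in the gas phase raises the barrier, counted from the separated molecules, by 11.8 kcal/mol. With the low modes treated after Grimme and the standard state set to one molar, the same climb comes out as a barrier of 19.0 kcal/mol in free energy (low modes after Grimme, 1 M) above the separated molecules at ωB97M-V/def2-TZVP//B3LYP-D3(BJ)/def2-SVP in the gas phase.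

What remains is the starting point of the count. The two partners can form a complex on their way to the saddle point, and that complex is a zero of its own. Taken from there, the step has a barrier of 12.7 kcal/mol in electronic energy above the complex of the two partners at ωB97M-V/def2-TZVP//B3LYP-D3(BJ)/def2-SVP in the gas phase. At the level of the geometries, counted from the complex of the two partners the barrier in electronic energy at B3LYP-D3(BJ)/def2-SVP in the gas phase is 6.1 kcal/mol higher than counted from the separated molecules. One caution: in a basis of this size each partner borrows the other's basis functions once the two are close, which lowers the complex and the transition state by a few kcal/mol against the separated molecules (basis-set superposition).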